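`[cH:11]1[cH:9][n:1][n:5][cH:3][n:2]1.C/[CH:4]=[CH:8]/[N+](=O)[O-]>>C[C@@H:4]1[C@H:9]2[CH:11]=[N:2][C@H:3]([N:5]=[N:1]2)[C@H:8]1[N+](=O)[O-]`

`[cH:11]1[cH:9][n:1][n:5][cH:3][n:2]1.CC(C)/[CH:8]=[CH:4]/C>>CC(C)[C@@H:8]1[C@H:3]2[N:5]=[N:1][C@H:9]([CH:11]=[N:2]2)[C@H:4]1C`

The pair shown is made of two reactions of a single class: each time, from left to right as drawn, a Diels-Alder reaction of an azine with an alkene or allene.

Both reactions start from the same six-membered ring of three nitrogen and three carbon atoms, and in both its partner is an open-chain alkene whose double bond joins C4 and C8, with a methyl group on C4. The left-hand side of each reaction holds these two separate molecules. The right-hand side holds one bicyclic molecule, in which C3 and C9 are linked through N5 and N1, through N2 and C11, and through C8 and C4. Two bonds form, the same two in both reactions: C9-C4 and C3-C8. Within the drawn framework, N1-N5 and C11-N2 rise to double bonds, while C4-C8, C9-N1, N5-C3, C11-C9 and C3-N2 drop to single bonds. The one group that is changed stands on C8: the nitro member carries a nitro group there, the isopropyl member an isopropyl group. On the left-hand side this group sits on an alkene carbon, an atom of the C4-C8 double bond. On the right-hand side it sits on the same atom, C8, now a ring carbon bonded to C3 and C4.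

Either member's reaction energy is a difference between the separate, relaxed molecules of the two sides: right-hand side less left-hand side; the reaction energies compared are electronic ones, for the gas phase; two reaction energies within 1.0 kcal/mol of each other are too close to call; otherwise the more negative one is named as the lower; at neither level is a structure relaxed again: reactants and products stand as optimised at B3LYP-D3(BJ)/def2-SVP.

At B3LYP-D3(BJ)/def2-SVP the nitro member shows a reaction energy of -12.6 kcal/mol, the isopropyl member one of -15.1 kcal/mol, so that the isopropyl member lies 2.5 kcal/mol lower.

The nitro member's reaction energy at B3LYP-D3(BJ)/def2-TZVP amounts to -6.5 kcal/mol, the isopropyl member's to -9.2 kcal/mol; the isopropyl member's reaction energy is the lower of the two, by 2.7 kcal/mol.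

The isopropyl member's reaction energy less the nitro member's equals the energy of an exchange on paper, in which the isopropyl member's reaction runs forwards and the nitro member's backwards.

The step from B3LYP-D3(BJ)/def2-SVP to B3LYP-D3(BJ)/def2-TZVP changes the reaction energy of the nitro member by +6.1 kcal/mol and that of the isopropyl member by +5.9 kcal/mol; the difference reads -2.5 kcal/mol at B3LYP-D3(BJ)/def2-SVP and -2.7 kcal/mol at B3LYP-D3(BJ)/def2-TZVP and so changes by 0.2 kcal/mol.

From 277 reactions of this class 319 pairs were formed and counted: one reaction energy shifts by 5.9 kcal/mol and a pair's difference by 0.6 kcal/mol (median sizes); in eight pairs out of ten the difference changes by 1.2 kcal/mol at most; 233 pairs can be ranked at B3LYP-D3(BJ)/def2-SVP, and at B3LYP-D3(BJ)/def2-TZVP the ranking is unchanged in 206, reversed in none and lost, as too close, in 27; this pair is one of the pairs counted for the class.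

On a further pair from this class, the difference at B3LYP-D3(BJ)/def2-SVP serves as the estimate at B3LYP-D3(BJ)/def2-TZVP, to within 1.2 kcal/mol eight times out of ten; the lower member stays the lower in 206 of 233 pairs that can be ranked; one reaction energy alone shifts by 5.9 kcal/mol in the median, at least double the 0.6 kcal/mol of a difference; the counts compare one setting with the other and give no verdict on either level.

For this pair the rule is off by 0.2 kcal/mol, a miss within the 1.2 kcal/mol that covers eight pairs in ten; the ranking is the same both times: the isopropyl member lies lower at B3LYP-D3(BJ)/def2-SVP and at B3LYP-D3(BJ)/def2-TZVP.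

How often such an estimate holds was counted on some computed cases of the class; for further cases it may hold less often.

B3LYP-D3(BJ)/def2-TZVP puts the reaction energies too high: on the same geometries ωB97M-V/def2-TZVP gives -16.5 kcal/mol for the nitro member and -19.0 kcal/mol for the isopropyl member.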